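How high is the barrier of this step, when I keep seeing several different numbers for one saddle point?

That is a fair thing to ask, and the drawing is the place to begin: `Cc1cccc([C:1]#[N+:8][S-:4])c1.OC[C:9]#[CH:5]>>Cc1cccc(-[c:1]2[n:8][s:4][c:9](CO)[cH:5]2)c1`. A phenyl ring carrying a methyl group sits on C1. C1 is bonded to N8, and N8 is bonded to S4, the end of the chain. On the other partner, C5 carries one hydrogen and C9 carries the hydroxymethyl group. Two bonds form, C1-C5 and S4-C9. The product holds a five-membered ring with the aryl group and the hydroxymethyl group on it. The step drawn here, read from left to right, is a 1,3-dipolar cycloaddition of a nitrile sulfide to an alkyne.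

Before any number, consider what the structures suggested to a forecaster. The forecaster reasoned that the dipole is high in energy and short-lived. It thought the frontier orbital gap to the alkyne small, so the alkyne should add readily. The forecaster assumed that a weak dipole and two pi bonds would be traded for two sigma bonds and a new heterocycle, and it expected a strongly downhill step.

Now for the numbers, and one convention to hold them: the level is ωB97M-V/def2-TZVP//B3LYP-D3(BJ)/def2-SVP in the gas phase and the energies are given in electronic energy, unless something else is named; a barrier is counted from the separated molecules. Every rung below keeps the same saddle point and changes only what is counted. The bare climb comes out as a 9.5 kcal/mol barrier in electronic energy above the separated molecules at ωB97M-V/def2-TZVP//B3LYP-D3(BJ)/def2-SVP in the gas phase. The blind forecast of 11.0 kcal/mol for the barrier in electronic energy above the separated molecules at ωB97M-V/def2-TZVP//B3LYP-D3(BJ)/def2-SVP in the gas phase came out 1.5 kcal/mol too high, which counts as a hit.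

Next on the ladder stands a 10.1 kcal/mol barrier in electronic energy with zero-point energy above the separated molecules at ωB97M-V/def2-TZVP//B3LYP-D3(BJ)/def2-SVP in the gas phase. Enthalpy brings a 9.8 kcal/mol barrier in enthalpy above the separated molecules at ωB97M-V/def2-TZVP//B3LYP-D3(BJ)/def2-SVP in the gas phase. Free energy comes next, with a 22.1 kcal/mol barrier in free energy (harmonic, 1 atm) above the separated molecules at ωB97M-V/def2-TZVP//B3LYP-D3(BJ)/def2-SVP in the gas phase. The low-mode treatment gives a 22.9 kcal/mol barrier in free energy (low modes after Grimme, 1 atm) above the separated molecules at ωB97M-V/def2-TZVP//B3LYP-D3(BJ)/def2-SVP in the gas phase.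

One further choice remains. The standard state of a dissolved species is the reference concentration, the molar one, at which its free energy is quoted. On that footing the harmonic route gives a 20.2 kcal/mol barrier in free energy (harmonic, 1 M) above the separated molecules at ωB97M-V/def2-TZVP//B3LYP-D3(BJ)/def2-SVP in the gas phase. The low-mode route gives a 21.0 kcal/mol barrier in free energy (low modes after Grimme, 1 M) above the separated molecules at ωB97M-V/def2-TZVP//B3LYP-D3(BJ)/def2-SVP in the gas phase.

So far every count has started from the separated molecules. The complex of the two partners offers a second zero, the minimum at the reactant end of the path. Counted from there, the climb is a 13.9 kcal/mol barrier in electronic energy above the complex of the two partners at ωB97M-V/def2-TZVP//B3LYP-D3(BJ)/def2-SVP in the gas phase. The same zero gives a 15.8 kcal/mol barrier in free energy (low modes after Grimme, 1 M) above the complex of the two partners at ωB97M-V/def2-TZVP//B3LYP-D3(BJ)/def2-SVP in the gas phase. Counted from the complex of the two partners the barrier in electronic energy at B3LYP-D3(BJ)/def2-SVP in the gas phase is 5.8 kcal/mol higher than counted from the separated molecules. Keep basis-set superposition in mind: with a double-zeta basis, partners that sit close use each other's basis functions, so the complex and the saddle point both come out a few kcal/mol too low relative to the separated molecules.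

Now to where the step leads. The path ends with a -82.1 kcal/mol reaction energy in electronic energy between the minima at the two ends of the path at ωB97M-V/def2-TZVP//B3LYP-D3(BJ)/def2-SVP in the gas phase. The geometry method shows a -75.4 kcal/mol reaction energy in electronic energy between the minima at the two ends of the path at B3LYP-D3(BJ)/def2-SVP in the gas phase. The separate molecules give a -86.6 kcal/mol reaction energy in electronic energy between the separate, relaxed molecules of the two sides at ωB97M-V/def2-TZVP//B3LYP-D3(BJ)/def2-SVP in the gas phase. The blind forecast of -70.0 kcal/mol for the reaction energy in electronic energy between the separate, relaxed molecules of the two sides at ωB97M-V/def2-TZVP//B3LYP-D3(BJ)/def2-SVP in the gas phase came out 16.6 kcal/mol too high.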